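`C/[C:6](c1c(F)c(F)c(F)c(F)c1F)=[S+:3]\[O-:9].C[C:2]#[C:5]Br>>C[C@@:6]1(c2c(F)c(F)c(F)c(F)c2F)[S:3][O:9][C:2](C)=[C:5]1Br`

`C/[C:6](c1ccc(C#N)cc1)=[S+:3]\[O-:9].C[C:2]#[C:5]Br>>C[C@:6]1(c2ccc(C#N)cc2)[S:3][O:9][C:2](C)=[C:5]1Br`

As drawn, from left to right, either reaction is a 1,3-dipolar cycloaddition of a sulfine (a thiocarbonyl oxide) to an alkyne.

The pentafluorophenyl member and the 4-cyanophenyl member share the alkyne, the sulfine core and the bonds that form. The alkyne carries a methyl group on C2 and a bromine atom on C5, with a triple bond between these two carbons. The sulfine core is a chain of three atoms, C6, S3 and O9: C6 is doubly bonded to S3, which bears a formal positive charge, and S3 is singly bonded to O9, which bears a formal negative charge. C6 also carries a methyl group. In both reactions two bonds form, C6-C5 and O9-C2. No bond breaks as drawn; C6-S3 drops to a single bond and C5-C2 drops to a double bond.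

The one group that is changed is the aryl group on C6. In the pentafluorophenyl member it is a benzene ring with fluorine on all five free ring carbons; in the 4-cyanophenyl member it is a benzene ring with a cyano group para to the bond to C6. This group is bonded directly to C6, an atom that takes on a new bond, C6-C5.

Each product is a neutral five-membered ring of C6, S3, O9, C2 and C5. In it, C2 and C5 keep their methyl group and bromine atom, S3 and O9 carry no formal charge, and C6 is a saturated stereocentre bearing its methyl and aryl groups.

Two barriers that lie 1.0 kcal/mol or less apart count as too close to call; both members' barriers are counted from the separated molecules; one set of geometries, from the gas phase, serves both media; all barriers here are electronic energies from one level, B3LYP-D3(BJ)/def2-SVP.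

The pentafluorophenyl member comes to a barrier of 11.8 kcal/mol in the gas phase, the 4-cyanophenyl member to one of 10.6 kcal/mol: the 4-cyanophenyl member has the lower one, by 1.2 kcal/mol.

In a conductor-like polarizable continuum model of acetonitrile, the pentafluorophenyl member has a barrier of 14.9 kcal/mol and the 4-cyanophenyl member one of 14.2 kcal/mol: the two lie 0.7 kcal/mol apart, too close to call.

With the change of medium the pentafluorophenyl member's barrier moves by +3.1 kcal/mol and the 4-cyanophenyl member's by +3.6 kcal/mol; the 4-cyanophenyl member's barrier less the pentafluorophenyl member's makes a gap of -1.2 kcal/mol before the change and of -0.7 kcal/mol after, a move of 0.5 kcal/mol.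

Over 562 counted pairs, made of 457 reactions of this class, the sizes of the moves have these medians: 3.0 kcal/mol for a barrier, 0.4 kcal/mol for a gap; for eight of ten gaps the move is 1.0 kcal/mol or less; where the gap is called in the gas phase, in 276 pairs, the order holds in the conductor-like model of acetonitrile in 221, turns in 1 and is too close to call in 54; this pair is among those counted.

As for a further pair of this class, carry the gap over from the gas phase to the conductor-like model of acetonitrile unchanged and allow 1.0 kcal/mol, which covers eight cases of ten; the barriers themselves move at least twice as far: 3.0 kcal/mol in the median against 0.4 kcal/mol; these numbers are on the change of medium alone, not on how true the continuum model is.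

The gap of this pair moves by 0.5 kcal/mol, which lies within the 1.0 kcal/mol of eight in ten; the pair's order, called in the gas phase, comes too close to call in the conductor-like model of acetonitrile.

How often such an estimate holds was counted on some computed cases of the class; for further cases it may hold less often.

Oxidised sulfur needs a larger basis than def2-SVP. On the same geometries the more reliable ωB97M-V/def2-TZVP gives gas-phase barriers of 21.8 kcal/mol for the pentafluorophenyl member and 20.0 kcal/mol for the 4-cyanophenyl member.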